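What changes when the 3-furyl group on the aldehyde is swapped for a methoxycarbonyloxy group?

Let us begin with the drawing, before any energy. Take the 3-furyl reaction: `[CH3:5][OH:3].c1cc(C[CH:6]=[O:1])co1>>[CH2:5]=[O:3].c1cc(C[CH2:6][OH:1])co1`. The aldehyde there is `[O:1]=[CH:6]Cc1ccoc1`, and its counterpart in the other reaction is `COC(=O)OC[CH:6]=[O:1]`. Methanol, `[CH3:5][OH:3]`, serves both. In each aldehyde the carbonyl carbon C6 is joined to one methylene carbon, and the varied group sits on that methylene. The varied group therefore stands on the atom next to C6, a reacting atom, and none of its own bonds changes. In both reactions H5-C5 breaks and H5-C6 forms, while O3-H3 breaks and H3-O1 forms. Methanol ends as formaldehyde, `C=O`, and each aldehyde ends as its alcohol.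

The forecaster pictured the aldehyde taking up electron density at the transition state. It reasoned that a group withdrawing electrons from that side should lower the barrier. It thought the oxygen of the methoxycarbonyloxy group would pull density toward itself and make C6 more electrophilic. It thought the 3-furyl group would act like a neutral alkyl group. The forecaster expected the methoxycarbonyloxy member to have the lower barrier. It reasoned that an inductive effect through one saturated carbon would leave the gap limited in size.

For the barriers, here the level is ωB97M-V/def2-TZVP//B3LYP-D3(BJ)/def2-SVP in the gas phase, energies are told in electronic energy and a barrier is measured from the separated molecules, save where something else is named. The blind forecast that the methoxycarbonyloxy member would have the lower barrier holds: the barrier in electronic energy above the separated molecules at ωB97M-V/def2-TZVP//B3LYP-D3(BJ)/def2-SVP in the gas phase for the methoxycarbonyloxy member, 29.1 kcal/mol, is lower than that for the 3-furyl member, 30.3 kcal/mol. The gap between the two members comes next: the barrier in electronic energy above the separated molecules at ωB97M-V/def2-TZVP//B3LYP-D3(BJ)/def2-SVP in the gas phase of the methoxycarbonyloxy member lies 1.2 kcal/mol below that of the 3-furyl member. The blind forecast of 2.5 kcal/mol for the gap by which the methoxycarbonyloxy member would lie below the other, both barriers taken in electronic energy above the separated molecules at ωB97M-V/def2-TZVP//B3LYP-D3(BJ)/def2-SVP in the gas phase, came out 1.3 kcal/mol too large, which counts as a hit.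

Now look at each transition state, one bond at a time. Bond orders are Wiberg bond orders in the IAO basis, at B3LYP-D3(BJ)/def2-SVP. The 3-furyl member shows 1.34 Å for H5-C6 and 1.17 Å for H3-O1 and 1.34 Å for H5-C5 and 1.21 Å for O3-H3 at the transition state of the 3-furyl member. The methoxycarbonyloxy member shows 1.34 Å for H5-C6 and 1.21 Å for H3-O1 and 1.35 Å for H5-C5 and 1.17 Å for O3-H3 at the transition state of the methoxycarbonyloxy member.

Start at C6, the reacting atom beside the group's methylene, with H5: the two members are about the same in the H5-C6 distance, the H5-C5 distance, the share of its change in bond order that H5-C6 has made, the share of its change in bond order that H3-O1 has made, the share of its change in bond order that H5-C5 has made and the share of its change in bond order that O3-H3 has made, all at the transition state. Then comes H3, passing between O3 and O1: H3-O1 at the transition state of the methoxycarbonyloxy member, 1.21 Å, is longer than that bond at the transition state of the 3-furyl member, 1.17 Å, and O3-H3 at the transition state of the methoxycarbonyloxy member, 1.17 Å, is shorter than that bond at the transition state of the 3-furyl member, 1.21 Å.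

How evenly do the four bonds change within each member? At the transition state of the 3-furyl member, H5-C6, H3-O1, H5-C5 and O3-H3 are about equally far along, and at the transition state of the methoxycarbonyloxy member, H5-C6, H3-O1, H5-C5 and O3-H3 are about equally far along. As for the place of the saddle point on the path, the transition state is central in both members.

Now the end of the step: the reaction energy in electronic energy between the separate, relaxed molecules of the two sides at ωB97M-V/def2-TZVP//B3LYP-D3(BJ)/def2-SVP in the gas phase for the 3-furyl member, 3.4 kcal/mol, is higher than that for the methoxycarbonyloxy member, 1.1 kcal/mol.

One more pair of barriers remains to compare: the barrier in electronic energy above the separated molecules at B3LYP-D3(BJ)/def2-SVP in the gas phase for the 3-furyl member, 21.3 kcal/mol, is higher than that for the methoxycarbonyloxy member, 19.8 kcal/mol.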